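The forecaster could see the structures, the bonds that change, the level, the medium and the question; it could see no number of the calculation. We put the reaction on the board: `C[C:2](C)=[C:3](O)/[CH:9]=[C:5](/C)O>>C[C:2]1(C)[C:3](O)=[CH:9][C:5]1(C)O`.

Let us read it from left to right. C2 carries two methyl groups and a double bond to C3. C3 carries a hydroxyl group and is joined to C9. C9 is double-bonded to C5, and C5 carries a methyl group and a hydroxyl group. On the right, C5 and C2 are joined, so a four-membered ring closes through C2, C3, C9 and C5. The bond C5-C2 forms. C3-C2 drops to a single bond, C5-C9 drops to a single bond, and C3-C9 rises to a double bond. No bond breaks in the drawing.

Now we follow the forecaster's route. The forecaster judged the step to be a thermal electrocyclic ring closure. The forecaster reasoned that the open chain would give up the conjugation of its two enol double bonds for a small ring. It reasoned that the ring would be less stable than the open diene, and it concluded that the closure should be uphill. The forecaster expected the two methyl groups on C2 to add a further cost to the barrier. The forecaster thought that the turning of the chain ends should cost something too. The forecaster expected a high barrier from all this. The forecaster argued that an uphill closure should have a late transition state, and it expected the new bond to be substantially developed at the crest. The forecaster also guessed a figure for the C5-C2 distance at the crest.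

We turn to the calculation, and we begin with the course of the reaction: along the path the bonds change in one stage. Heights need a convention: energies are given in electronic energy at B3LYP-D3(BJ)/def2-SVP in the gas phase, unless something else is named, and a barrier is counted from the minimum at the reactant end of the path.

How high is the climb? The calculation arrives at a barrier in electronic energy above the minimum at the reactant end of the path at B3LYP-D3(BJ)/def2-SVP in the gas phase that comes to 46.7 kcal/mol. The blind forecast of 40.0 kcal/mol for the barrier in electronic energy above the minimum at the reactant end of the path at B3LYP-D3(BJ)/def2-SVP in the gas phase came out 6.7 kcal/mol too low. For the whole step it reports a reaction energy of 9.6 kcal/mol in electronic energy between the minima at the two ends of the path at B3LYP-D3(BJ)/def2-SVP in the gas phase.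

Let us take the new bond next. The optimised structures have C5-C2 measuring 1.62 Å at the product end of the path. Back along the path we meet C5-C2 measuring 2.28 Å at the transition state. The forecast of 2.15 Å for C5-C2 came out 0.13 Å too short, which counts as a hit.

We need one more convention on the board: by bond order is meant the Wiberg bond order in the IAO basis, by charge the IAO charge. We look at the two ends of the new bond. One terminus shows a charge of -0.03 e on C2 at the reactant end of the path and a charge of -0.02 e on C2 at the transition state. The other shows a charge of 0.22 e on C5 at the reactant end of the path and a charge of 0.25 e on C5 at the transition state.

What about the bonds themselves? For the new one we find a bond order of 0.44 for C5-C2, and C5-C2 has covered 46% of the way to its product bond order. The three others carry a bond order of 1.27 for C3-C2, a bond order of 1.47 for C3-C9 and a bond order of 1.28 for C5-C9. As to the position along the path, the blind forecast that the transition state would be late does not hold: the transition state is central.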